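I start with what is drawn. One partner is `[H]/[N:6]=[CH:12]\C`: N6 carries one hydrogen, and C12 carries one hydrogen and a methyl group. The other partner is `C[C:8](=[CH2:10])[CH3:3]`: C8 bears two methyl groups and is doubly bonded to the methylene end C10. One of those methyl carbons is C3, and H3 sits on it.

Now the fork. On path 1 the whole change is `[H]/[N:6]=[CH:12]\C.C[C:8](=[CH2:10])[CH3:3]>>C[C:8]([CH2:10][CH:12](C)[NH2:6])=[CH2:3]`. C12-C10 forms. N6-H3 forms. C3-H3 breaks. C8-C10 drops to a single bond, C3-C8 rises to a double bond, and C12-N6 drops to a single bond. One molecule results, `C=C(C)CC(C)N`.

On path 2 I relabel the same partners: `[H]/N=[CH:12]\[CH3:7].C[C:8](C)=[CH2:10]>>N=[C:12]=[CH2:7].C[CH:8](C)[CH3:10]`. Here H12 is the hydrogen on C12 and H7 is a hydrogen of the methyl carbon C7. C8-H12 forms and C10-H7 forms. C12-H12 breaks and C7-H7 breaks. C7-C12 rises to a double bond, and C8-C10 drops to a single bond. Two molecules result, `C=C=N` and `CC(C)C`. In each path the reacting atoms form a ring of six atoms at the transition state.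

What would one say from the structures alone? The forecaster reasoned that the ring of path 1 would allow good overlap and that nitrogen should take up the migrating hydrogen readily. The forecaster expected an ordinary amine product there, so it expected a barrier typical of such additions. For path 2 the forecaster argued that the hydrogen-giving partner would end as a cumulated system of poor stability, so the transition state should inherit that cost. The forecaster thought that breaking two bonds from carbon to hydrogen at once would be harder than moving one allylic hydrogen, though it was mistaken in calling both bonds unactivated, since C7-H7 is α to the imine. The forecaster expected that path 1 would have the lower barrier, and it expected a wide gap.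

I need a convention before any energy: what follows is electronic energy at ωB97M-V/def2-TZVP on geometries from B3LYP-D3(BJ)/def2-SVP in the gas phase wherever nothing else is named, with each barrier counted from the complex of the two partners. On which barrier lies below, the blind forecast that path 1 would have the lower barrier holds: the barrier in electronic energy above the complex of the two partners at ωB97M-V/def2-TZVP//B3LYP-D3(BJ)/def2-SVP in the gas phase on path 2, 67.8 kcal/mol, is higher than that on path 1, 35.9 kcal/mol. The blind forecast of 22.0 kcal/mol for the gap by which path 1 would lie below the other, both barriers taken in electronic energy above the complex of the two partners at ωB97M-V/def2-TZVP//B3LYP-D3(BJ)/def2-SVP in the gas phase, came out 9.9 kcal/mol too small.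

I commit to the verdict. In the calculation, path 1 is favoured over path 2, of the paths computed. Stated as a difference, the barrier in electronic energy above the complex of the two partners at ωB97M-V/def2-TZVP//B3LYP-D3(BJ)/def2-SVP in the gas phase of path 2 lies 31.9 kcal/mol above that of path 1.

Next, the two ends of each path. Computed between the minima, the reaction energy in electronic energy between the minima at the two ends of the path at ωB97M-V/def2-TZVP//B3LYP-D3(BJ)/def2-SVP in the gas phase on path 2, 6.7 kcal/mol, is higher than that on path 1, -15.1 kcal/mol.

Now I look inside the transition states. A word on terms: by bond order is meant the Wiberg bond order in the IAO basis, by charge the IAO charge, at B3LYP-D3(BJ)/def2-SVP. As for position, the transition state is central in both paths. On path 1 I go bond by bond: C12-C10 has covered 37% of the way to its product bond order at the transition state of path 1, N6-H3 has covered 51% of the way to its product bond order, and C3-H3 has covered 55% of the way to its product bond order. For the moving hydrogen, C3-H3 and N6-H3 are about equally far along at the transition state of path 1. That hydrogen appears as H3 with a charge of 0.20 e at the transition state of path 1, between C3 with a charge of -0.42 e and N6 with a charge of -0.45 e.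

I turn to path 2. For H12, C8-H12 has covered 46% of the way to its product bond order at the transition state of path 2 and C12-H12 has covered 46% of the way to its product bond order. For H7, C10-H7 has covered 58% of the way to its product bond order and C7-H7 has covered 59% of the way to its product bond order. On the handover of H7, C7-H7 and C10-H7 are about equally far along at the transition state of path 2. The two hydrogens appear as H12 with a charge of 0.12 e at the transition state of path 2 and H7 with a charge of 0.14 e.

One check remains, the geometry's own level. Path 1 has a 29.3 kcal/mol barrier in electronic energy above the complex of the two partners at B3LYP-D3(BJ)/def2-SVP in the gas phase on path 1. Path 2 has a 59.9 kcal/mol barrier in electronic energy above the complex of the two partners at B3LYP-D3(BJ)/def2-SVP in the gas phase on path 2.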